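How high is the barrier of this step, and how far does the number differ from one level of theory to another?

Let us start with the drawing: `COC(=O)[N:4]=[N+:6]=[N-:9].C[C:3]#[C:1]C=O>>COC(=O)[n:4]1[n:6][n:9][c:1](C=O)[c:3]1C`. The left-hand molecule holds a chain of three nitrogens, N4, N6 and N9. N4 carries a methoxycarbonyl group, N6 in the middle holds the formal positive charge, and N9 at the end holds the formal negative charge and bears no substituent. In the right-hand molecule a triple bond joins C3 and C1. C3 carries a methyl group and C1 carries a formyl group. Now read the right-hand side of the arrow. N4 is joined to the methyl-bearing carbon C3, and N9 is joined to the formyl-bearing carbon C1, so two bonds form, N4-C3 and N9-C1, and the drawn product has a ring of three nitrogens and two carbons.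

As drawn, from left to right, this step is a 1,3-dipolar cycloaddition of an azide to an alkyne.

In the calculation, the reacting atoms at the saddle point form a ring of five atoms. That saddle point and the minima on both sides were optimised at B3LYP-D3(BJ)/def2-SVP, and every other level here is a single point on those same geometries. The level is B3LYP-D3(BJ)/def2-SVP in the gas phase, the energies are given in electronic energy and a barrier is counted from the separated molecules, unless something else is named.

Two questions stay open. What does going from the geometry's own level to each of the other levels do to the barrier? And what barrier stands at each level?

Take the shifts one level at a time. With B3LYP-D3(BJ)/def2-SVP as the reference, B3LYP/6-31G(d)//B3LYP-D3(BJ)/def2-SVP gives a barrier, counted from the separated molecules, that is 4.9 kcal/mol higher, in electronic energy in the gas phase. Next in line, with B3LYP-D3(BJ)/def2-SVP as the reference, B3LYP/def2-SVP//B3LYP-D3(BJ)/def2-SVP gives a barrier, counted from the separated molecules, that is 6.0 kcal/mol higher, in electronic energy in the gas phase. For the third level, with B3LYP-D3(BJ)/def2-SVP as the reference, ωB97X-D/def2-SVP//B3LYP-D3(BJ)/def2-SVP gives a barrier, counted from the separated molecules, that is 4.5 kcal/mol higher, in electronic energy in the gas phase.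

Now the barriers themselves, beginning with the geometry's own level and then in the same order. The calculation arrives at a barrier of 13.7 kcal/mol above the separated molecules, in electronic energy at B3LYP-D3(BJ)/def2-SVP in the gas phase. Next stands a barrier of 18.6 kcal/mol above the separated molecules, in electronic energy at B3LYP/6-31G(d)//B3LYP-D3(BJ)/def2-SVP in the gas phase. The following level gives a barrier of 19.7 kcal/mol above the separated molecules, in electronic energy at B3LYP/def2-SVP//B3LYP-D3(BJ)/def2-SVP in the gas phase. The last entry is a barrier of 18.2 kcal/mol above the separated molecules, in electronic energy at ωB97X-D/def2-SVP//B3LYP-D3(BJ)/def2-SVP in the gas phase.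

One more question remains: what energy lies between the two ends of the arrow, the starting molecules on one side and the product on the other? The geometry's own level gives a reaction energy of -71.9 kcal/mol between the separate, relaxed molecules of the two sides, in electronic energy at B3LYP-D3(BJ)/def2-SVP in the gas phase. Next stands a reaction energy of -66.3 kcal/mol between the separate, relaxed molecules of the two sides, in electronic energy at B3LYP/6-31G(d)//B3LYP-D3(BJ)/def2-SVP in the gas phase. The following level gives a reaction energy of -65.1 kcal/mol between the separate, relaxed molecules of the two sides, in electronic energy at B3LYP/def2-SVP//B3LYP-D3(BJ)/def2-SVP in the gas phase. The last entry is a reaction energy of -77.8 kcal/mol between the separate, relaxed molecules of the two sides, in electronic energy at ωB97X-D/def2-SVP//B3LYP-D3(BJ)/def2-SVP in the gas phase. Outside that comparison, ωB97M-V/def2-TZVP, which benchmarks usually find more accurate, gives this step a barrier of 20.0 kcal/mol and a reaction energy of -70.7 kcal/mol on the same geometries.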